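Which bonds change in the step `N[C:8](O)=[CH2:5].C[CH2:7][CH2:9]N>>C/[CH:7]=[CH:9]\N.N[CH:8](O)[CH3:5]`, what sits at its reacting atoms, and how does its barrier stand among its class?

The bonds C8-H9 and C5-H7 have to be made, and the bonds H9-C9 and H7-C7 have to be broken. By its class are meant the steps of two public data sets, computed anew, that share its pattern of bonds formed, broken and changed in order between the same elements.

One reactant, aminoethenol, is a two-carbon alkene. C8 bears an amino group and a hydroxyl group and is doubly bonded to C5, a methylene end with two hydrogens and no other substituent. The other reactant, propylamine, is a saturated chain of three carbons. C9 is its terminal carbon and bears the amino group, H9 and a further hydrogen. C7 is the middle carbon and bears H7, a further hydrogen and the methyl group.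

In the same step, H9 leaves C9 and binds to C8, and H7 leaves C7 and binds to C5. The two carbons that give up hydrogen are neighbours, and so are the two that receive it. Each group on these carbons stays in place: the bonds from carbon to nitrogen and from carbon to oxygen are untouched. At the saddle point the reacting atoms form a ring of six atoms, running C8, H9, C9, C7, H7, C5 and back to C8.

C9-C7 rises to a double bond: the product aminopropene carries the amino group on C9 and the methyl group on C7, drawn cis, and each of these two carbons now has one hydrogen. C8-C5 drops to a single bond: C8 now bears the amino group, the hydroxyl group, the former H9 and C5, and C5 is a methyl carbon holding the former H7.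

Geometries from B3LYP-D3(BJ)/def2-SVP; on them electronic energies in the gas phase, barriers from the separated molecules. This step's barrier reads 58.8 kcal/mol at M06-2X/def2-TZVP and 59.0 kcal/mol at ωB97M-V/def2-TZVP, a move by +0.2 kcal/mol. The 71 steps of its class computed alike show +0.4 kcal/mol in the median for that change, eight of ten between -0.2 kcal/mol and +1.1 kcal/mol: this step lies inside that span. The class's median move, +0.4 kcal/mol, is small: what counts on a next step of this class computed alike is the allowance: the barrier at M06-2X/def2-TZVP with the median added came within 0.7 kcal/mol of the barrier at ωB97M-V/def2-TZVP in eight of ten or more of these steps. This step's own sum, 59.2 kcal/mol, misses its barrier at ωB97M-V/def2-TZVP by 0.2 kcal/mol: within the allowance; without the median added the miss is 0.2 kcal/mol; this step is itself among the 71 steps counted.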